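`Fc1c(F)c(F)c([C:3]([CH:2]=[C:8]=[O:5])=[O:4])c(F)c1F.CO[C:9]#[CH:10]`

What can be read off the drawings before any energy is asked for? On the ketene partner, C3 carries the carbonyl oxygen O4 and the group that varies. Its neighbour C2 carries a hydrogen and is joined to the ketene carbon C8, which bears the oxygen O5. On the alkyne, C9 carries a methoxy group and C10 carries a hydrogen. The pentafluorophenyl member shows the whole change: `Fc1c(F)c(F)c([C:3]([CH:2]=[C:8]=[O:5])=[O:4])c(F)c1F.CO[C:9]#[CH:10]>>CO[c:9]1[o:4][c:3](-c2c(F)c(F)c(F)c(F)c2F)[cH:2][c:8](=[O:5])[cH:10]1`.

Which bonds have to change? O4-C9 forms and C8-C10 forms, and no bond is drawn as breaking. O4-C3 drops to a single bond, C2-C8 drops to a single bond, C9-C10 drops from a triple to a double bond, and C3-C2 gains double-bond character. The product of every member holds a ring of six atoms, one of them oxygen, with a carbonyl group on the ring carbon opposite that oxygen.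

Where does the variation sit? It sits on C3 alone, one bond from O4 and two bonds from C8. As drawn, the members fall into two groups. In four of them a benzene ring is bonded to C3 through a ring carbon: pentafluorophenyl, as in `[O:5]=[C:8]=[CH:2][C:3](=[O:4])c1c(F)c(F)c(F)c(F)c1F`, then 4-methoxyphenyl, 4-methylphenyl and 3-chlorophenyl. The first of these has fluorine on every remaining ring position, the next two carry their group para to C3, and the last carries its chlorine meta to C3. In the fifth member, phenoxy, an oxygen stands between the benzene ring and C3, as in `[O:5]=[C:8]=[CH:2][C:3](=[O:4])Oc1ccccc1`, and C3 bears two oxygens.

What should such a group do to the barrier? The forecaster reasoned that the methoxy group would make the alkyne the electron-rich partner. It reasoned that the barrier would fall as the group on C3 made the acylketene more electrophilic, and that the barrier would rise as the group pushed electron density into the carbonyl and ketene. The pentafluorophenyl group should withdraw most strongly through its five fluorines and should give the lowest barrier. The 3-chlorophenyl group was expected to come next because it should withdraw from the meta position with no donation back. The 4-methylphenyl group should sit a little higher as a mild donor. The 4-methoxyphenyl group should be higher again because it should donate from the para position straight into the carbonyl at C3. The phenoxy group was expected to be the strongest donor of all because its oxygen lone pair should conjugate directly into the carbonyl at C3, and it should show the highest barrier.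

How high are these barriers in the calculation? Before any value can mean anything, the terms have to be fixed: energies are given in electronic energy at ωB97M-V/def2-TZVP//B3LYP-D3(BJ)/def2-SVP in the gas phase, unless something else is named, and a barrier is counted from the separated molecules. As to the sequence of the five, the blind forecast that the barriers would rise in the order the pentafluorophenyl member, the 3-chlorophenyl member, the 4-methylphenyl member, the 4-methoxyphenyl member and the phenoxy member holds as far as the calculation tells them apart: in rising order of the barrier in electronic energy above the separated molecules at ωB97M-V/def2-TZVP//B3LYP-D3(BJ)/def2-SVP in the gas phase: the pentafluorophenyl member, 7.7 kcal/mol; the 3-chlorophenyl member, 9.5 kcal/mol, and the phenoxy member, 9.6 kcal/mol, and the 4-methylphenyl member, 10.2 kcal/mol, and the 4-methoxyphenyl member, 10.3 kcal/mol, about the same.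

How wide is the series as a whole? The five members cover a range of 2.6 kcal/mol between the lowest and the highest value of the barrier in electronic energy above the separated molecules at ωB97M-V/def2-TZVP//B3LYP-D3(BJ)/def2-SVP in the gas phase in the series. A careful reader will want a second set of energies on the same structures before trusting a width of that kind. The calculation supplies a range of 2.2 kcal/mol between the lowest and the highest value of the barrier in electronic energy above the separated molecules at B3LYP-D3(BJ)/def2-SVP in the gas phase in the series. What do the two kinds of attachment to C3 look like in that set? It holds a barrier for the phenoxy member of 2.9 kcal/mol in electronic energy above the separated molecules at B3LYP-D3(BJ)/def2-SVP in the gas phase. It also holds a barrier for the pentafluorophenyl member of 1.2 kcal/mol in electronic energy above the separated molecules at B3LYP-D3(BJ)/def2-SVP in the gas phase.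

A barrier alone leaves open what else changes along the series, and the quantities are best taken one at a time. The reaction energy can be asked for now. Every member ends in the same kind of ring, yet the atom bound to C3 differs between the two groups. In the calculation, in rising order of the reaction energy in electronic energy between the separate, relaxed molecules of the two sides at ωB97M-V/def2-TZVP//B3LYP-D3(BJ)/def2-SVP in the gas phase: the pentafluorophenyl member, -71.3 kcal/mol, and the 3-chlorophenyl member, -70.8 kcal/mol, and the 4-methylphenyl member, -70.7 kcal/mol, about the same; the 4-methoxyphenyl member, -68.3 kcal/mol; the phenoxy member, -56.2 kcal/mol.

Does anything change at the transition state itself? Here distances and charges are needed, and the charges are IAO charges and the bond orders are of Wiberg's kind, in the IAO basis, at B3LYP-D3(BJ)/def2-SVP. Where on the path does the saddle point lie? The transition state is early in all five members.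

Which of the two new bonds has come further, and does the answer depend on the member? Start with the pentafluorophenyl member: the optimised structure has O4-C9 at 2.68 Å and C8-C10 at 2.15 Å at the transition state of the pentafluorophenyl member, and C8-C10 is further along than O4-C9 at the transition state of the pentafluorophenyl member. The ring with the meta chlorine gives O4-C9 at 2.66 Å and C8-C10 at 2.11 Å at the transition state of the 3-chlorophenyl member, and at the transition state of the 3-chlorophenyl member, O4-C9 is less advanced than C8-C10. The two rings with a para group show O4-C9 at 2.64 Å and C8-C10 at 2.09 Å at the transition state of the 4-methoxyphenyl member and O4-C9 at 2.64 Å and C8-C10 at 2.10 Å at the transition state of the 4-methylphenyl member. For these two, C8-C10 is further along than O4-C9 at the transition state of the 4-methoxyphenyl member, and C8-C10 is further along than O4-C9 at the transition state of the 4-methylphenyl member. The member bound through oxygen still has to be checked, and its saddle point has O4-C9 at 2.71 Å and C8-C10 at 2.07 Å at the transition state of the phenoxy member, while C8-C10 is further along than O4-C9 at the transition state of the phenoxy member.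

That leaves the charges, and the atoms are best taken in turn. O4 is bonded to C3, the atom that bears the group. What charge does it carry in each member? For this atom, in rising order of the charge on O4 at the transition state: the 4-methoxyphenyl member, -0.51 e, and the 4-methylphenyl member, -0.51 e, and the phenoxy member, -0.51 e, and the 3-chlorophenyl member, -0.50 e, about the same; the pentafluorophenyl member, -0.47 e. What about C8, the atom that C10 must reach? The saddle points carry a charge of 0.45 e on C8 at the transition state of the pentafluorophenyl member, a charge of 0.43 e on C8 at the transition state of the 4-methoxyphenyl member and a charge of 0.42 e on C8 at the transition state of the phenoxy member. And the two alkyne carbons, which bear the same groups in every member? The alkyne side of the pentafluorophenyl member has a charge of 0.27 e on C9 at the transition state of the pentafluorophenyl member and a charge of -0.33 e on C10. That of the phenoxy member has a charge of 0.28 e on C9 at the transition state of the phenoxy member and a charge of -0.32 e on C10.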